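`C[C:9](N)=[O:4].O=[CH:5][NH2:2]`

Six atoms make up the ring in which the bonds change at the saddle point: C9, O4, H2, N2, C5 and H5, in that order around it. What has to be known before trusting that ring? Start from the drawn molecules. In `C[C:9](N)=[O:4]`, C9 and O4 share a double bond; in `[NH2:2][CH:5]=O`, H5 sits on C5 and H2 on N2. To reach `C[CH:9](N)[OH:4]` and `[NH:2]=[C:5]=O`, C9-H5 and O4-H2 must form, while C5-H5 and N2-H2 break. C9-O4 drops to a single bond and N2-C5 rises to a double bond.

The drawings carry no energies. How high is the saddle point, how do the two sides of the reaction stand, and how much of each answer belongs to the level? The saddle point and the minima on both sides were optimised at B3LYP-D3(BJ)/def2-SVP, and every other level here is a single point on those structures. What follows is electronic energy at B3LYP-D3(BJ)/def2-SVP in the gas phase wherever nothing else is named, with each barrier counted from the separated molecules. For this step the calculation gives a barrier of 40.0 kcal/mol in electronic energy above the separated molecules at B3LYP-D3(BJ)/def2-SVP in the gas phase. Between the two sides it finds a 20.4 kcal/mol reaction energy in electronic energy between the separate, relaxed molecules of the two sides at B3LYP-D3(BJ)/def2-SVP in the gas phase.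

Is that barrier a property of the saddle point alone, or of the level as well? Take B3LYP/def2-SVP next, on the same structures. The climb there comes out as a barrier of 44.3 kcal/mol in electronic energy above the separated molecules at B3LYP/def2-SVP//B3LYP-D3(BJ)/def2-SVP in the gas phase. For the two sides, the figure is a 20.8 kcal/mol reaction energy in electronic energy between the separate, relaxed molecules of the two sides at B3LYP/def2-SVP//B3LYP-D3(BJ)/def2-SVP in the gas phase. Set against B3LYP-D3(BJ)/def2-SVP, B3LYP/def2-SVP//B3LYP-D3(BJ)/def2-SVP raises the barrier, counted from the separated molecules, by 4.3 kcal/mol, both in electronic energy in the gas phase.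

What of M06-2X/def2-TZVP, the remaining level on these structures? The saddle point now carries a barrier of 47.1 kcal/mol in electronic energy above the separated molecules at M06-2X/def2-TZVP//B3LYP-D3(BJ)/def2-SVP in the gas phase. The two sides stand apart by a 16.0 kcal/mol reaction energy in electronic energy between the separate, relaxed molecules of the two sides at M06-2X/def2-TZVP//B3LYP-D3(BJ)/def2-SVP in the gas phase. Set against B3LYP-D3(BJ)/def2-SVP, M06-2X/def2-TZVP//B3LYP-D3(BJ)/def2-SVP raises the barrier, counted from the separated molecules, by 7.1 kcal/mol, both in electronic energy in the gas phase.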